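The problem: an imine, `CC(C)=N`, and an enamine, `C=CN`, combine to a single four-membered ring, `CC1(C)CC(N)N1`, as written in `C[C:8](C)=[NH:6].N[CH:2]=[CH2:1]>>C[C:8]1(C)[NH:6][CH:2](N)[CH2:1]1`. How high is the barrier of this step, and what is its reaction energy? For the convention of the answer, the level is B3LYP-D3/TZVP in the gas phase and the energies are given in electronic energy, unless something else is named; a barrier is counted from the separate reactants, each as the data set optimised it on its own. The energies are the RGD1 data set's own, at B3LYP-D3/TZVP; the set assigned the saddle point to this reaction with a trained classifier and reports no path followed from it at a DFT level; bond orders and charges are ours, at B3LYP-D3(BJ)/def2-SVP on the data set's geometries.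

The solution begins with the drawn structures. The imine holds a double bond between C8 and N6, and C8 also carries two methyl groups. The enamine holds a double bond between C2 and C1, with an amino group on C2 and a methylene group at C1. In the product the four labelled atoms make up a saturated ring. Two new bonds are needed for that: C8-C1 forms, and N6-C2 forms. Each of the two double bonds, C2-C1 and C8-N6, drops to a single bond. The reacting atoms at the saddle point therefore form a ring of four atoms, and the product side is one molecule.

The next question is how evenly the two new bonds are made at that saddle point. The forecaster reasoned that a four-atom closure between two neutral unsaturated partners would be awkward if both bonds were equally developed. It expected a single transition state in which the polarity of the partners decides which bond is the more developed. The forecaster thought that the amino group pushes electron density onto C1, and that C8 would be the site that receives it. The carbon-carbon contact was therefore expected to be the tighter of the two, with positive charge expected on the enamine side and negative charge expected on N6. The nitrogen-carbon contact should then still be long.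

The calculated geometry of the saddle point has lengths of 1.92 Å for C8-C1 and 2.28 Å for N6-C2 at the transition state. On the carbon-carbon contact, the forecast of 2.10 Å for C8-C1 came out 0.18 Å too long. On the nitrogen-carbon contact, the forecast of 2.50 Å for N6-C2 came out 0.22 Å too long.

Distances alone do not tell how much bonding is present, and for that question the bond orders are of Wiberg's kind, in the IAO basis and the charges are IAO charges, at B3LYP-D3(BJ)/def2-SVP on the data set's geometries. Between the two new bonds, the bond order of C8-C1 at the transition state, 0.51, is larger than that of N6-C2, 0.21. Expressed as shares, C8-C1 stands at 53% of its change in bond order at the transition state, and N6-C2 stands at 21% of its change in bond order. The two former double bonds show a C2-C1 bond order of 1.13 and a C8-N6 bond order of 1.24. The charges at the ends of the nitrogen-carbon contact are -0.74 e on N6 and 0.18 e on C2. At the ends of the carbon-carbon contact the calculation gives -0.45 e on C1 and 0.26 e on C8.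

The remaining question is the height of the barrier. The forecaster argued that neither partner is charged or helped by a catalyst, and that the imine would be a weak electrophile. It also expected the two methyl groups on C8 to add to the cost of the compact four-centre arrangement. The forecaster held that the developing charge separation would find no support where no solvent is present. For the step the calculation gives a barrier of 52.8 kcal/mol in electronic energy at B3LYP-D3/TZVP in the gas phase (above the separate reactants, each as the data set optimised it on its own). On this quantity, the blind forecast of 32.0 kcal/mol for the barrier in electronic energy at B3LYP-D3/TZVP in the gas phase (above the separate reactants, each as the data set optimised it on its own) came out 20.8 kcal/mol too low.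

The energy balance of two double bonds exchanged for two single bonds in a four-membered ring is the last item. The calculation gives a reaction energy of -3.1 kcal/mol in electronic energy at B3LYP-D3/TZVP in the gas phase (between the molecules of the two sides, each as the data set optimised it on its own). Opening the ring again has a reverse barrier of 55.9 kcal/mol in electronic energy at B3LYP-D3/TZVP in the gas phase (above the product as the data set optimised it on its own).

In short: a barrier of 52.8 kcal/mol in electronic energy at B3LYP-D3/TZVP in the gas phase (above the separate reactants, each as the data set optimised it on its own); a reaction energy of -3.1 kcal/mol in electronic energy at B3LYP-D3/TZVP in the gas phase (between the molecules of the two sides, each as the data set optimised it on its own).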